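`CC(=O)N(C)[C:6]1=[CH:2][C@@H:8]([B:4]2OCCO2)[CH:3]=[CH:7]1`

Question: what does "the barrier" of the step below mean, and which numbers can stand for one and the same saddle point?

The molecule is built on a five-membered carbon ring. C8 is its one saturated ring carbon: it carries a hydrogen and the boryl group, whose boron B4 sits in a ring of its own with two oxygens. The ring neighbours of C8 are C2 and C3, each a carbon with one hydrogen; C2 is drawn double-bonded to C6, and C3 double-bonded to C7. C6, bonded to C2 and C7, carries a nitrogen with a methyl and an acetyl group.

The step as drawn is `CC(=O)N(C)[C:6]1=[CH:2][C@@H:8]([B:4]2OCCO2)[CH:3]=[CH:7]1>>CC(=O)N(C)[C:6]1=[CH:7][C@H:3]([B:4]2OCCO2)[CH:8]=[CH:2]1`. B4-C3 forms and B4-C8 breaks, so boron moves to the neighbouring ring carbon. C8-C2 and C7-C6 rise to double bonds, while C3-C7 and C6-C2 drop to single bonds.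

The step drawn here, read from left to right, is a [1,5]-sigmatropic shift of a boryl group around a cyclopentadiene ring. The two sides of this step are mirror images of one molecule, which a drawing without stereo marks does not show: the step is degenerate.

How high is the climb to the saddle point? From where is it counted? What do other levels give on the same geometries, and what does a continuum medium change?

Unless something else is named, an energy here is an electronic energy at ωB97M-V/def2-TZVP on geometries from B3LYP-D3(BJ)/def2-SVP in the gas phase and a barrier is counted from the reactant at its lowest located minimum. The step has a 13.9 kcal/mol barrier above the reactant at its lowest located minimum, in electronic energy at ωB97M-V/def2-TZVP//B3LYP-D3(BJ)/def2-SVP in the gas phase. The other starting point is the end of the path itself, which carries a 13.9 kcal/mol barrier above the minimum at the reactant end of the path, in electronic energy at ωB97M-V/def2-TZVP//B3LYP-D3(BJ)/def2-SVP in the gas phase.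

Next comes the level of theory, on unchanged geometries: the barrier in electronic energy above the reactant at its lowest located minimum in the gas phase, always with the saddle point and the minima on both sides as optimised at B3LYP-D3(BJ)/def2-SVP, comes to 13.5 kcal/mol at B3LYP-D3(BJ)/def2-SVP, 10.3 kcal/mol at PBE0-D3(BJ)/def2-SVP, 11.7 kcal/mol at PBE0-D3(BJ)/def2-TZVP and 13.9 kcal/mol at ωB97M-V/def2-TZVP. How far does each move away from the level of the geometries shift the number? From B3LYP-D3(BJ)/def2-SVP to PBE0-D3(BJ)/def2-SVP//B3LYP-D3(BJ)/def2-SVP the barrier, counted from the reactant at its lowest located minimum, falls by 3.2 kcal/mol; both barriers are in electronic energy in the gas phase. Likewise, from B3LYP-D3(BJ)/def2-SVP to PBE0-D3(BJ)/def2-TZVP//B3LYP-D3(BJ)/def2-SVP the barrier, counted from the reactant at its lowest located minimum, falls by 1.8 kcal/mol; both barriers are in electronic energy in the gas phase.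

The medium comes last. Going from the gas phase to a conductor-like polarizable continuum model of acetonitrile at B3LYP-D3(BJ)/def2-SVP, in electronic energy, moves the barrier, counted from the reactant at its lowest located minimum, by 0.1 kcal/mol: the two values count as about the same. Next, going from the gas phase to the SMD (solvation model based on density) continuum model of acetonitrile at B3LYP-D3(BJ)/def2-SVP, in electronic energy, moves the barrier, counted from the reactant at its lowest located minimum, by 0.2 kcal/mol: the two values count as about the same. For the other solvent, going from the gas phase to a conductor-like polarizable continuum model of toluene at B3LYP-D3(BJ)/def2-SVP, in electronic energy, moves the barrier, counted from the reactant at its lowest located minimum, by 0.1 kcal/mol: the two values count as about the same. Finally, going from the gas phase to the SMD (solvation model based on density) continuum model of toluene at B3LYP-D3(BJ)/def2-SVP, in electronic energy, moves the barrier, counted from the reactant at its lowest located minimum, by 0.1 kcal/mol: the two values count as about the same.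

The path closes with a reaction energy of 0.0 kcal/mol between the minima at the two ends of the path, in electronic energy at B3LYP-D3(BJ)/def2-SVP in the gas phase. The step shows a reaction energy of 0.0 kcal/mol between the minima at the two ends of the path, in electronic energy at ωB97M-V/def2-TZVP//B3LYP-D3(BJ)/def2-SVP in the gas phase.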